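`CC[C:8]#[N+:6][CH2-:3].N#CC[CH:2]=[CH2:7]>>CC[C:8]1=[N:6][CH2:3][CH2:7][C@@H:2]1CC#N`

`CC[C:8]#[N+:6][CH2-:3].COC(=O)[CH:2]=[CH2:7]>>CC[C:8]1=[N:6][CH2:3][CH2:7][C@@H:2]1C(=O)OC`

Taken from left to right as drawn, each of the two reactions is a 1,3-dipolar cycloaddition of a nitrile ylide to an alkene.

Both the cyanomethyl member and the methoxycarbonyl member start from the same nitrile ylide, with an ethyl group on C8, N6 in the middle and a methylene end at C3. Both alkenes have C2 and C7 joined by a double bond, with C7 as a bare methylene end. On the left-hand side of each reaction stand these two separate molecules, ylide and alkene. On the right-hand side stands one molecule, a five-membered ring built from C8, N6, C3, C7 and C2. The right-hand side has two bonds that the left-hand side lacks: C8-C2 forms and C3-C7 forms. C2-C7 drops to a single bond. The ylide's triple bond to nitrogen is drawn as a double bond in the ring, and the formal charges on N6 and C3 are gone. The one group that is changed sits on C2. In the cyanomethyl member it is joined to C2 through its methylene carbon, which carries the cyano group. In the methoxycarbonyl member it is joined to C2 through its carbonyl carbon. On both sides of each reaction, C2 carries this group directly, and C2 is an atom whose bonds change.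

Only the medium changes; the reaction energies stay electronic and at B3LYP-D3(BJ)/def2-SVP; lower means more negative or less positive, and a lower member is named only where the two differ by more than 1.0 kcal/mol; in the solvent model no structure is relaxed again: reactants and products stand as optimised in the gas phase; right-hand side less left-hand side, taken between the separate, relaxed molecules of the two sides: that is either member's reaction energy.

For the reaction energy in the gas phase the calculation returns -72.5 kcal/mol for the cyanomethyl member and -72.1 kcal/mol for the methoxycarbonyl member, 0.4 kcal/mol from each other: no lower member is named.

The reaction energies in a conductor-like polarizable continuum model of acetonitrile are -72.6 kcal/mol (the cyanomethyl member) and -71.4 kcal/mol (the methoxycarbonyl member); the cyanomethyl member's reaction energy is the lower of the two, by 1.2 kcal/mol.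

On paper, the methoxycarbonyl member's reaction forwards and the cyanomethyl member's backwards add up to an exchange, whose energy is the methoxycarbonyl member's reaction energy less the cyanomethyl member's.

From the gas phase to the conductor-like model of acetonitrile, -0.1 kcal/mol is the shift of the cyanomethyl member's reaction energy and +0.7 kcal/mol that of the methoxycarbonyl member's; with its sign, the difference is +0.4 kcal/mol before and +1.2 kcal/mol after the change, 0.8 kcal/mol apart.

For this class the count runs over 328 pairs, which draw on 315 reactions: a reaction energy shifts by 0.5 kcal/mol in the median, a difference by 0.4 kcal/mol (sizes only); eight in ten differences change by 0.7 kcal/mol at most; 225 pairs can be ranked in the gas phase, and in the conductor-like model of acetonitrile the ranking is unchanged in 216, reversed in none and lost, as too close, in 9; this pair was itself counted for the class.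

Given a further pair from this class, take the difference as it stands in the gas phase and use that value in the conductor-like model of acetonitrile: eight pairs out of ten stay within 0.7 kcal/mol; the lower member stays the lower in 216 of 225 pairs that can be ranked; one reaction energy alone shifts by 0.5 kcal/mol in the median, more than the 0.4 kcal/mol of a difference but short of double; agreement between the two settings is counted; the accuracy of the continuum model is a separate matter.

In this pair the difference changes by 0.8 kcal/mol, outside the rule's 0.7 kcal/mol; no ranking can be given in the gas phase; in the conductor-like model of acetonitrile the cyanomethyl member is the lower.

How often such an estimate holds was counted on some computed cases of the class; for further cases it may hold less often.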